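`C/[N:9]=[C:2](\C1CCC1)[O:8][C:4](C)=O`

A cyclobutyl group stands on C2, a methyl group on N9 and an acetyl group on O8 in the reaction `C/[N:9]=[C:2](\C1CCC1)[O:8][C:4](C)=O>>C[N:9]([C:2](C1CCC1)=[O:8])[C:4](C)=O`. The step drawn here, read from left to right, is a Mumm rearrangement. The reactant is an isoimide. In it, C2 carries a double bond to N9 and a single bond to O8, and its third neighbour is the ring carbon of the cyclobutyl group, a carbon that bears one hydrogen. N9 has two neighbours, C2 and its methyl carbon, and bears no hydrogen. O8 bridges C2 and C4, the carbonyl carbon of the acetyl group. C4 bears a methyl group and a doubly bonded oxygen atom without a label. The product is an imide. Its N9 has three carbon neighbours: the methyl carbon, C2 and C4. C2 and C4 are both carbonyl carbons here, with O8 as the carbonyl oxygen on C2. The new bond is N9-C4, and O8-C4 is lost: C4 passes from O8 to N9. In the same step, C2-O8 rises to a double bond and C2-N9 drops to a single bond. Reactant and product are isomers, and neither carries a formal charge. One set of geometries, optimised at B3LYP-D3(BJ)/def2-SVP, serves both levels; a reaction energy is the difference between the reactant and the product, each at its lowest located minimum; the energies are electronic, in the gas phase. At B3LYP-D3(BJ)/def2-SVP this step's reaction energy is -20.3 kcal/mol; at B3LYP-D3(BJ)/def2-TZVP it is -18.1 kcal/mol: the reaction energy shifts by +2.2 kcal/mol. Within the class, over 147 counted steps, the shift has a median of +2.1 kcal/mol, eight of ten from +1.2 kcal/mol to +2.8 kcal/mol; among those counted, this step lies inside that span. For a further step in this class, add 2.1 kcal/mol to the value at B3LYP-D3(BJ)/def2-SVP, and the result estimates that step's reaction energy at B3LYP-D3(BJ)/def2-TZVP, with a margin of 0.9 kcal/mol, as far as that span reaches from the median; that margin is on the change of level alone. On this step: -20.3 kcal/mol plus 2.1 kcal/mol gives -18.2 kcal/mol; the calculation at B3LYP-D3(BJ)/def2-TZVP has -18.1 kcal/mol; the two values lie 0.1 kcal/mol apart, inside the margin.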